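`c1cc[c:3]([O:8][C:9](c2ccncc2)=[S:7])cc1`

The reactant carries a phenyl ring whose carbon C3 is bonded to O8. O8 is bonded in turn to C9, and C9 bears a double bond to S7 and a pyridine ring, joined through the ring carbon para to the ring nitrogen. C3 and S7 stand at the two ends of the chain C3, O8, C9, S7. The reaction as drawn is `c1cc[c:3]([O:8][C:9](c2ccncc2)=[S:7])cc1>>c1cc[c:3]([S:7][C:9](c2ccncc2)=[O:8])cc1`. As drawn, from left to right, this step is a 1,3 shift of an aryl group from oxygen to sulfur in O-aryl thiono compounds. C3-S7 forms and C3-O8 breaks. O8-C9 rises to a double bond, and C9-S7 drops to a single bond.

Between these two structures lies a saddle point. How high does it stand? Does its height stay one number when the kind of energy changes? And from where is that height counted?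

To begin, unless something else is named, an energy here is an electronic energy at ωB97M-V/def2-TZVP on geometries from B3LYP-D3(BJ)/def2-SVP in the gas phase and a barrier is counted from the reactant at its lowest located minimum. The calculation gives the step a barrier of 44.2 kcal/mol at ωB97M-V/def2-TZVP//B3LYP-D3(BJ)/def2-SVP in the gas phase, in electronic energy, above the reactant at its lowest located minimum. The bare electronic energy is the first of several kinds. Vibrations enter next: with zero-point energy included, the step has a barrier of 42.4 kcal/mol at ωB97M-V/def2-TZVP//B3LYP-D3(BJ)/def2-SVP in the gas phase, in electronic energy with zero-point energy, above the reactant at its lowest located minimum. Enthalpy comes next, with a barrier of 42.3 kcal/mol at ωB97M-V/def2-TZVP//B3LYP-D3(BJ)/def2-SVP in the gas phase, in enthalpy, above the reactant at its lowest located minimum. Passing to free energy, the calculation arrives at a barrier of 43.3 kcal/mol at ωB97M-V/def2-TZVP//B3LYP-D3(BJ)/def2-SVP in the gas phase, in free energy (harmonic, 1 atm), above the reactant at its lowest located minimum. At B3LYP-D3(BJ)/def2-SVP in the gas phase, free energy (harmonic, 1 atm) in place of electronic energy moves the barrier, counted from the reactant at its lowest located minimum, by 0.9 kcal/mol: the two values count as about the same.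

The treatment of low modes after Grimme places the entropy of each vibration between that of a harmonic oscillator and that of a free rotor, closer to the rotor the softer the vibration, while zero-point energy and enthalpy stay harmonic. With this treatment the computed value is a barrier of 42.7 kcal/mol at ωB97M-V/def2-TZVP//B3LYP-D3(BJ)/def2-SVP in the gas phase, in free energy (low modes after Grimme, 1 atm), above the reactant at its lowest located minimum. At B3LYP-D3(BJ)/def2-SVP in the gas phase, free energy (low modes after Grimme, 1 atm) in place of electronic energy lowers the barrier, counted from the reactant at its lowest located minimum, by 1.5 kcal/mol.

The standard state is the next thing to change. On the other standard state, the harmonic free energy shows a barrier of 43.3 kcal/mol at ωB97M-V/def2-TZVP//B3LYP-D3(BJ)/def2-SVP in the gas phase, in free energy (harmonic, 1 M), above the reactant at its lowest located minimum. The treatment after Grimme there gives a barrier of 42.7 kcal/mol at ωB97M-V/def2-TZVP//B3LYP-D3(BJ)/def2-SVP in the gas phase, in free energy (low modes after Grimme, 1 M), above the reactant at its lowest located minimum.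

The count also needs a zero. The step involves one molecule, so its zero is a minimum of that molecule. Every barrier so far stands above the reactant at its lowest located minimum. The minimum at the reactant end of the path is a starting point of its own, and from it the calculation obtains a barrier of 44.2 kcal/mol at ωB97M-V/def2-TZVP//B3LYP-D3(BJ)/def2-SVP in the gas phase, in electronic energy, above the minimum at the reactant end of the path.

Where does the step lead? The step has a reaction energy of -10.8 kcal/mol at ωB97M-V/def2-TZVP//B3LYP-D3(BJ)/def2-SVP in the gas phase, in electronic energy, between the minima at the two ends of the path. The same step has a reaction energy of -9.0 kcal/mol at B3LYP-D3(BJ)/def2-SVP in the gas phase, in electronic energy, between the minima at the two ends of the path.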